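Good morning, everyone; put the reaction on the board and read it with me: `CC(C)O[C:3](=[O:6])[CH:1]=[C:5]=[O:8].CCC[CH:2]=[O:10]>>CCC[C@@H:2]1[O:6][C:3](OC(C)C)=[CH:1][C:5](=[O:8])[O:10]1`. What sits on or next to the reacting atoms? Start with the left-hand molecule, `CC(C)O[C:3](=[O:6])[CH:1]=[C:5]=[O:8]`. C3 is the carbon of an ester group: it carries O6 as its double-bonded oxygen and, on its other side, the single-bonded oxygen of an isopropoxy group. C1 carries one hydrogen and stands between C3 and C5. C5 is the middle carbon of the ketene unit, double-bonded to C1 and to O8, and it carries no hydrogen. Now the partner, `CCC[CH:2]=[O:10]`, which is butanal. C2 carries one hydrogen and a propyl chain, and O10 is its carbonyl oxygen, bonded to C2 alone. And the right-hand side? You have `CCC[C@@H:2]1[O:6][C:3](OC(C)C)=[CH:1][C:5](=[O:8])[O:10]1`.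

The step drawn here, read from left to right, is a [4+2] cycloaddition of an alpha-oxoketene with a carbonyl compound to a 1,3-dioxin-4-one.

Which atoms join? Follow the labels with me. O6 of the ester group bonds to C2, and O10 bonds to C5: those are the two new bonds, O6-C2 and C5-O10. Count round the product and you meet C2, O6, C3, C1, C5 and O10, a six-membered ring. What happens to the bonds already there? Nothing breaks outright, and four bonds change as drawn. O6-C3 drops to a single bond, and C3-C1 rises to a double bond. C1-C5 drops to a single bond, and C2-O10 drops to a single bond. C5-O8 is drawn as a double bond on both sides, so the drawing gives it no change. Where do the groups end up? The isopropoxy group stays on C3, which is now a ring carbon. The hydrogen stays on C1, and O8 stays on C5 as the carbonyl oxygen of the ring. The propyl chain and the hydrogen stay on C2, which now stands between the ring oxygens O6 and O10.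

A bond's progress is the share made of its change in Wiberg bond order from end to end of the path; the energies, electronic, in the gas phase, at B3LYP-D3(BJ)/def2-SVP, count from the complex of the two partners. The step has a barrier of 6.8 kcal/mol and a reaction energy of -13.4 kcal/mol. The saddle point in numbers: O6-C2 2.13 Å (bond order 0.20) and C5-O10 1.89 Å (bond order 0.34). The 91 steps of its class, computed alike, have a median of 24% for how far the two forming bonds have come at the saddle point, and eight of ten lie between 21% and 31%; here it is 29% on the mean: this step lies inside that span. Cut in two at their median reaction energy, -23.1 kcal/mol, these steps part so: the more downhill half has its saddle points at a median of 23%, the other half at 27%: in this class the bonds have come less far at the saddle points of the more downhill steps; this step is of the less downhill half. Its class beside two others computed alike, in the order of their median reaction energies; each gives that median and the median of how far the bonds have come at the saddle points: a 1,3-dipolar cycloaddition of a nitrile imine to an alkyne, 151 steps: -107.7 kcal/mol, 15%; this step's class, 91 steps: -23.1 kcal/mol, 24%; a loss of carbon dioxide from a 1,3,4-oxathiazol-2-one to a nitrile sulfide, 144 steps: +8.4 kcal/mol, 62%. Eight of ten or more of the steps of this step's class keep within 7 points of its median; allow for as much on a next step of the class; less far the more downhill that next step is.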